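`CC(C)(C(F)(F)F)[C:8]#[CH:4].C1CO[BH:3]O1>>CC(C)(C(F)(F)F)/[CH:8]=[CH:4]/[B:3]1OCCO1`

`CCOC(C)(C)[C:8]#[CH:4].C1CO[BH:3]O1>>CCOC(C)(C)/[CH:8]=[CH:4]/[B:3]1OCCO1`

Each of the two reactions drawn here, read from left to right, is a hydroboration of an alkyne by a free monomeric borane, boron and hydrogen adding to one side over four centres.

The borane is the same in both reactions: a five-membered ring in which B3 carries H3 and two oxygens, the oxygens being linked by a two-carbon bridge. The alkyne end is the same too: C4 is the terminal carbon with its own hydrogen, and C8 is bonded to a saturated carbon that has two methyl groups and no hydrogen. In both members two bonds form and one breaks: C4-B3 forms, C8-H3 forms and B3-H3 breaks. C4-C8 is drawn as a triple bond in the alkyne and as a double bond in the product. The one group that changes sits on the saturated carbon: the trifluoromethyl member has a carbon with three fluorines there, the ethoxy member an oxygen carrying an ethyl group. That saturated carbon is bonded to C8, and none of its own bonds is made or broken, so the changed group is attached one atom away from C8. Each product is an alkene with the intact boron ring on C4 and the former H3 on C8, the ring and the saturated carbon drawn on opposite sides of the double bond.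

Both members' barriers are counted from the separated molecules; all barriers here are electronic energies in the gas phase; at 1.0 kcal/mol or less a gap counts as too close to call; each structure is the one optimised at B3LYP-D3(BJ)/def2-SVP, whatever the level of its energy. At B3LYP/def2-SVP the calculation gives 37.3 kcal/mol for the trifluoromethyl member and 34.8 kcal/mol for the ethoxy member, a gap of 2.5 kcal/mol with the ethoxy member as the lower. The trifluoromethyl member's barrier stands at 31.4 kcal/mol and the ethoxy member's at 27.8 kcal/mol at B3LYP-D3(BJ)/def2-SVP; between the two lies a gap of 3.6 kcal/mol, the ethoxy member being the lower. The trifluoromethyl member's barrier moves by -5.9 kcal/mol from B3LYP/def2-SVP to B3LYP-D3(BJ)/def2-SVP, the ethoxy member's by -7.0 kcal/mol; the gap between the two, counted as the ethoxy member's barrier less the trifluoromethyl member's, changes from -2.5 kcal/mol to -3.6 kcal/mol, by 1.1 kcal/mol. Across 37 counted pairs of 43 reactions in this class, a gap moves by 0.5 kcal/mol in the median where a barrier moves by 6.6 kcal/mol (sizes alone), and by 1.0 kcal/mol or less in eight pairs of ten; where the gap is called at B3LYP/def2-SVP, in 31 pairs, the order holds at B3LYP-D3(BJ)/def2-SVP in 30, turns in none and is too close to call in 1; the count takes in this pair too. Where a further pair of the class comes in, the gap at B3LYP-D3(BJ)/def2-SVP is usually found within 1.0 kcal/mol of the gap at B3LYP/def2-SVP; against a gap's 0.5 kcal/mol, a barrier's own median move is 6.6 kcal/mol: twice as much or more; the 1.0 kcal/mol comes from the spread of the gaps' moves and says nothing of the error of either level. This pair's own move of the gap, 1.1 kcal/mol, lies beyond the 1.0 kcal/mol that covers eight cases of ten; and the order stands: the lower barrier is the ethoxy member's at B3LYP/def2-SVP and at B3LYP-D3(BJ)/def2-SVP.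

How often such an estimate holds was counted on some computed cases of the class; for further cases it may hold less often.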